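`C[C@@:9]12[C@H](C=O)[C@@H](C(F)(F)F)[C@@H:5]([CH:8]=[N:6]1)[N:3]=[N:4]2`

C9 carries a methyl group and sits next to the ring carbon with the aldehyde. C5 carries a hydrogen and sits next to the ring carbon with the trifluoromethyl group. C9 also holds N6 of the imine and N4 of the azo bridge; C5 holds C8 of that imine and N3.

Reaction as drawn: `C[C@@:9]12[C@H](C=O)[C@@H](C(F)(F)F)[C@@H:5]([CH:8]=[N:6]1)[N:3]=[N:4]2>>C[C:9]1=[N:6][CH:8]=[CH:5][C@H](C(F)(F)F)[C@H]1C=O.[N:3]#[N:4]`

The step drawn here, read from left to right, is a retro-Diels-Alder loss of dinitrogen from the bicyclic adduct of an azine and an alkene.

Reading the drawing: C9-N4 and N3-C5 break, and N4-N3 goes from the drawn double bond to the triple bond of dinitrogen. C9-N6 rises to a double bond, C5-C8 rises to a double bond, and C8-N6 drops to a single bond. What stays behind is a six-membered ring.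

The forecaster reasoned that C9-N4 and N3-C5 would break together in one concerted event. The forecaster expected the methyl group to support partial positive charge building at C9. The conjugation growing between C9-N6 and C5-C8 should lower the saddle point. The forecaster judged that the trifluoromethyl group and the aldehyde would tune the energetics without controlling them. It pictured an early and nearly synchronous transition state. The forecaster reasoned that the nitrogen triple bond and the conjugated imine ring would make the reaction energy negative.

What follows is electronic energy at ωB97M-V/def2-TZVP on geometries from B3LYP-D3(BJ)/def2-SVP in the gas phase wherever nothing else is named, with each barrier counted from the reactant at its lowest located minimum.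

The calculation finds a barrier of 9.9 kcal/mol in electronic energy above the reactant at its lowest located minimum at ωB97M-V/def2-TZVP//B3LYP-D3(BJ)/def2-SVP in the gas phase for this saddle point.

The blind forecast of 19.0 kcal/mol for the barrier in electronic energy above the reactant at its lowest located minimum at ωB97M-V/def2-TZVP//B3LYP-D3(BJ)/def2-SVP in the gas phase was 9.1 kcal/mol too high.

Now the other functionals and basis sets: on the geometries optimised at B3LYP-D3(BJ)/def2-SVP, the saddle point's and those of the minima on both sides, the barrier in electronic energy above the reactant at its lowest located minimum in the gas phase comes to 6.6 kcal/mol at B3LYP-D3(BJ)/def2-SVP, 5.2 kcal/mol at B3LYP-D3(BJ)/def2-TZVP, 9.9 kcal/mol at PBE0-D3(BJ)/def2-SVP, 10.2 kcal/mol at ωB97X-D/6-311+G(d,p) and 9.9 kcal/mol at ωB97M-V/def2-TZVP.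

Keeping the functional, going from B3LYP-D3(BJ)/def2-SVP to B3LYP-D3(BJ)/def2-TZVP//B3LYP-D3(BJ)/def2-SVP, in electronic energy in the gas phase, lowers the barrier, counted from the reactant at its lowest located minimum, by 1.4 kcal/mol.

Then the two remaining swaps: going from B3LYP-D3(BJ)/def2-SVP to PBE0-D3(BJ)/def2-SVP//B3LYP-D3(BJ)/def2-SVP, in electronic energy in the gas phase, raises the barrier, counted from the reactant at its lowest located minimum, by 3.3 kcal/mol, and going from B3LYP-D3(BJ)/def2-SVP to ωB97X-D/6-311+G(d,p)//B3LYP-D3(BJ)/def2-SVP, in electronic energy in the gas phase, raises the barrier, counted from the reactant at its lowest located minimum, by 3.6 kcal/mol.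

Solvent comes last: going from the gas phase to a conductor-like polarizable continuum model of acetonitrile at B3LYP-D3(BJ)/def2-SVP, in electronic energy, raises the barrier, counted from the reactant at its lowest located minimum, by 1.5 kcal/mol, and going from the gas phase to the SMD (solvation model based on density) continuum model of acetonitrile at B3LYP-D3(BJ)/def2-SVP, in electronic energy, raises the barrier, counted from the reactant at its lowest located minimum, by 1.9 kcal/mol.

Same check again: going from the gas phase to a conductor-like polarizable continuum model of toluene at B3LYP-D3(BJ)/def2-SVP, in electronic energy, moves the barrier, counted from the reactant at its lowest located minimum, by 0.8 kcal/mol, which counts as about the same, and going from the gas phase to the SMD (solvation model based on density) continuum model of toluene at B3LYP-D3(BJ)/def2-SVP, in electronic energy, moves the barrier, counted from the reactant at its lowest located minimum, by 0.8 kcal/mol, which counts as about the same.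

The step has a -35.0 kcal/mol reaction energy in electronic energy between the minima at the two ends of the path at B3LYP-D3(BJ)/def2-SVP in the gas phase.

The path shows a -36.5 kcal/mol reaction energy in electronic energy between the minima at the two ends of the path at ωB97M-V/def2-TZVP//B3LYP-D3(BJ)/def2-SVP in the gas phase.

The step gives a -36.3 kcal/mol reaction energy in electronic energy between the separate, relaxed molecules of the two sides at ωB97M-V/def2-TZVP//B3LYP-D3(BJ)/def2-SVP in the gas phase.

The blind forecast of -50.0 kcal/mol for the reaction energy in electronic energy between the separate, relaxed molecules of the two sides at ωB97M-V/def2-TZVP//B3LYP-D3(BJ)/def2-SVP in the gas phase was 13.7 kcal/mol too low.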